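`COC(=O)[CH:4]=[N+:2]=[N-:6].C/[N:5]=[CH:7]/CC(F)F`

The bonds of this step change in a ring of five reacting atoms at the saddle point, C4, N2, N6, N5 and C7, and the reaction as drawn is `COC(=O)[CH:4]=[N+:2]=[N-:6].C/[N:5]=[CH:7]/CC(F)F>>COC(=O)[C@@H:4]1[N:2]=[N:6][N:5](C)[C@@H:7]1CC(F)F`. The step drawn here, read from left to right, is a 1,3-dipolar cycloaddition of a diazo compound to an imine.

The diazo partner is methyl diazoacetate, `COC(=O)[CH:4]=[N+:2]=[N-:6]`. Its chain of three atoms runs from C4 through N2 to N6. C4 carries one hydrogen and the methyl ester group, N2 in the middle has the formal positive charge, and N6 at the end of the chain has the formal negative charge. The imine is `C/[N:5]=[CH:7]/CC(F)F`. Its double bond joins N5 to C7. N5 carries a methyl group. C7 carries one hydrogen and a methylene carbon, and that methylene carbon is attached to a carbon with two fluorines and one hydrogen.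

Two bonds form. C4-C7 joins the carbon end of the diazo chain to the carbon of the imine, and N6-N5 joins the nitrogen end of that chain to the imine nitrogen. C4-N2 drops to a single bond, and C7-N5 drops to a single bond. N2-N6 is drawn as a double bond on both sides of the arrow.

The product is `COC(=O)[C@@H:4]1[N:2]=[N:6][N:5](C)[C@@H:7]1CC(F)F`. Its new ring holds three nitrogen atoms and two carbon atoms and carries no formal charge as drawn. C4 and C7 are now stereocentres, and N5 bears its methyl group and two ring bonds.

Counted from the separated molecules; in this class two molecules meet at the saddle point; all at B3LYP-D3(BJ)/def2-SVP in the gas phase, the geometries and harmonic frequencies too. The energy that vibrations keep at absolute zero, the zero-point energy, differs between starting point and saddle point: that difference is added. The barrier goes from 18.2 kcal/mol in electronic energy to 19.7 kcal/mol with zero-point energy: by +1.5 kcal/mol. Over 54 counted reactions of the class: a median of +1.7 kcal/mol, +1.2 kcal/mol to +2.1 kcal/mol for four in five. Adding 1.7 kcal/mol to the electronic barrier of each of these reactions gave the one with zero-point energy to within 0.5 kcal/mol in at least four cases in five: the margin to keep. This reaction's own sum, 19.9 kcal/mol, misses the computed 19.7 kcal/mol by 0.2 kcal/mol: inside the margin.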